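In `c1ccc(O/[CH:8]=[CH:6]\[CH2:3][O:4][C:9]#[N:7])cc1>>c1ccc(O[C@@H:8]([N:7]=[C:9]=[O:4])[CH:6]=[CH2:3])cc1`, N7-C8 forms. In the same step, O4-C3 breaks. The reactant is an allyl cyanate: the methylene carbon C3 carries O4, and O4 carries the cyano group, with C9 triply bonded to N7. C3 is joined to C6, and C6 is double-bonded to C8. C6 bears one hydrogen; C8 bears one hydrogen and a phenoxy group, whose oxygen stands on the same side of the C6-C8 double bond as C3. N7 and C8 are the two ends of the chain N7, C9, O4, C3, C6, C8, and at the transition state these six atoms form a ring. Along that ring, C6-C8 drops to a single bond, C3-C6 rises to a double bond, C9-O4 rises to a double bond, and N7-C9 drops from a triple to a double bond. The product is an isocyanate: C8 is now a stereocentre bearing the isocyanate group through N7, and C3 is the methylene end of a vinyl group. This reaction's class has a card (the numbers of one class's reactions, counted together), which rests on 47 reactions of our own computing; each is, as drawn, a [3,3]-sigmatropic rearrangement of an allylic cyanate or thiocyanate to an isocyanate or isothiocyanate; these reactions all start from an allyl cyanate. From one of the card's reactions to the next the (Z) group on the end carbon of the allyl part of the cyanate changes; nothing else that is drawn differs among them. Electronic energies throughout, at ωB97M-V/def2-TZVP//B3LYP-D3(BJ)/def2-SVP in the gas phase; barriers are measured from the minimum at the reactant end of the path. The card's barriers have a median of 18.9 kcal/mol; eight of ten lie between 13.8 kcal/mol and 21.0 kcal/mol. With each member left out in turn, the median of the others misses its barrier by 1.7 kcal/mol on the mean and comes within two kcal/mol for 70% of them. Without this reaction in the count the card's median, its estimate, is 19.0 kcal/mol. For this reaction the calculation gives a barrier of 14.2 kcal/mol. Of the card's barriers eight in ten fill a range, and this one lies inside it. The estimate is 4.8 kcal/mol too high; this miss is larger than the card's mean error, 1.7 kcal/mol. At the saddle point, N7-C8 spans 2.42 Å to 2.66 Å over the card's middle eight tenths, is estimated at 2.52 Å and calculated at 2.66 Å; O4-C3 spans 2.02 Å to 2.08 Å over the card's middle eight tenths, is estimated at 2.04 Å and calculated at 2.07 Å.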